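In the reaction as drawn, `CO/[CH:1]=[CH:3]/[CH:8]=[CH2:4].O=C[C:2]#[C:9]c1ccccc1>>CO[C@H:1]1[CH:3]=[CH:8][CH2:4][C:2](C=O)=[C:9]1c1ccccc1`, a methoxy group sits on C1, a formyl group on C2 and a phenyl ring on C9, while C4 is a methylene end. As drawn, from left to right, this step is a Diels-Alder reaction with an alkyne as the dienophile. Turning an acyl group about its bond to the alkyne carbon can give more than one saddle point, and only one of them is given here, so its barrier is not shown to be the lowest; a check of eight reactions of amide, aldehyde, trifluoromethyl ketone and diester alkynes (b3lyp-d3bj with def2-svp, up to five starts each) found two to four, the two lowest about the same in height on six, close on two.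

On the left, the diene is an open chain of four carbons, running C1, C3, C8, C4, with double bonds C3-C1 and C4-C8 joined through the single bond C8-C3. Its two ends, C1 and C4, are its reacting atoms, and C1 carries one hydrogen beside its oxygen. Its partner is an aldehyde in which the triple bond C2-C9 stands next to the carbonyl carbon, and neither alkyne carbon carries a hydrogen. The right side holds one molecule, a six-membered carbocycle whose ring runs C1, C3, C8, C4, C2, C9 and back to C1. Two bonds are new on this side: C4-C2 forms between the methylene end and the alkyne carbon bearing the formyl group, and C1-C9 forms between the carbon bearing the methoxy group and the alkyne carbon bearing the phenyl ring. No bonded pair of the left side is parted. Bonds change their order instead: C3-C1 and C4-C8 each drop to a single bond, C8-C3 rises to a double bond, and C2-C9 drops to a double bond. C1 and C4 each stand between the two ring double bonds. C1 is a stereocentre, and the product is drawn as one enantiomer.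

One set of geometries, optimised at B3LYP-D3(BJ)/def2-SVP, serves both levels; electronic energies in the gas phase are used throughout; a reaction energy is the difference between the separate, relaxed molecules of the two sides. This step's reaction energy reads -56.4 kcal/mol at M06-2X/def2-TZVP and -60.2 kcal/mol at ωB97M-V/def2-TZVP, a shift of -3.8 kcal/mol. For this class (393 counted steps), the shift has its median at -3.6 kcal/mol; -4.7 kcal/mol to -2.4 kcal/mol holds eight of ten; this step, one of those counted, lies inside that span. On a further step of the class, its reaction energy at M06-2X/def2-TZVP less 3.6 kcal/mol stands for the one at ωB97M-V/def2-TZVP; 1.2 kcal/mol is the margin, that span's farthest reach from its median; the margin is on the shift between the two levels alone, not on how accurate either level is. Worked on this step, -56.4 kcal/mol less 3.6 kcal/mol makes -60.0 kcal/mol, against -60.2 kcal/mol at ωB97M-V/def2-TZVP, a gap of 0.2 kcal/mol, inside the margin; the rule aside, 3.8 kcal/mol separates the value at M06-2X/def2-TZVP from the value at ωB97M-V/def2-TZVP.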